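The question: how does the ring `C1=C[C@H](c2ccccn2)N=NC1` give up dinitrogen `N#N` and open to the diene `C=C/C=C/c1ccccn1`, how high is the barrier, and how do the two breaking bonds change along the path?

The labelled reaction is `c1ccc([C@H:6]2[CH:9]=[CH:7][CH2:2][N:5]=[N:1]2)nc1>>c1ccc(/[CH:6]=[CH:9]/[CH:7]=[CH2:2])nc1.[N:1]#[N:5]`. The reactant is a six-membered ring with two nitrogen atoms side by side. Going round it, C6 is bonded to C9, C9 carries a double bond to C7, C7 is bonded to C2, C2 is bonded to N5, N5 carries a double bond to N1, and N1 closes the ring at C6. C6 bears one hydrogen and a pyridine ring, attached through the carbon next to the pyridine nitrogen. C2 is a methylene carbon and bears no substituent. The two ring carbons bound to nitrogen therefore differ: one bears the pyridine ring and the other bears only hydrogens. C9 and C7, the two alkene carbons, each bear one hydrogen.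

Reading across the reaction arrow, two bonds break, C6-N1 and C2-N5. C6-C9 rises to a double bond and C7-C2 rises to a double bond, while C9-C7 drops to a single bond. The drawn double bond N5-N1 ends as the triple bond of the departing molecule. The four carbons C6, C9, C7 and C2 stay joined in that sequence, with the pyridine ring on C6 and a methylene end at C2. No bond of the pyridine ring stands among those that change.

Three things are open. How high is the barrier? Where on the path does the transition state lie? Do C6-N1 and C2-N5 change together or one after the other?

For the numbers from here on, the level is B3LYP-D3(BJ)/def2-SVP in the gas phase and the energies are given in electronic energy, unless something else is named; a barrier is counted from the minimum at the reactant end of the path. The bond orders are of Wiberg's kind, in the IAO basis.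

The place to look on the way up is the pair of ring bonds to nitrogen, C6-N1 and C2-N5: at 26% of the stretch of the path in which the bonds change the electronic energy at B3LYP-D3(BJ)/def2-SVP in the gas phase is 6.4 kcal/mol above the minimum at the reactant end of the path, with C6-N1 at 1.90 Å (bond order 0.56), C2-N5 at 1.67 Å (0.73). The climb on this path comes out as a barrier of 6.4 kcal/mol in electronic energy above the minimum at the reactant end of the path at B3LYP-D3(BJ)/def2-SVP in the gas phase, and beside it stands a barrier of 10.5 kcal/mol in electronic energy above the minimum at the reactant end of the path at ωB97M-V/def2-TZVP//B3LYP-D3(BJ)/def2-SVP in the gas phase.

As for the position of the saddle point, the transition state lies at 28% of the stretch of the path in which the bonds change. In the calculation, judged by how far the bond changes have come, the transition state is early.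

On the product side of the transition state, the same two ring bonds are again the ones to look at, as the nitrogen pair departs: at 74% of the stretch of the path in which the bonds change the electronic energy at B3LYP-D3(BJ)/def2-SVP in the gas phase is 16.0 kcal/mol below the minimum at the reactant end of the path, with C6-N1 at 2.31 Å (bond order 0.11), C2-N5 at 2.23 Å (0.14).

The last question concerns the course of the two breaking bonds. Over the path as a whole, along the path the bonds change in one stage. Taking each bond in turn, C6-N1 reaches half of its change at 32% of the stretch of the path in which the bonds change, and C2-N5 reaches half of its change at 43% of that stretch.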